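`Clc1cccc(C2([S@@H+:9][SiH2-:8])CC2)c1>>Clc1cccc(C2([S:9][SiH3:8])CC2)c1`

`CC(C)(C)C1([S@@H+:9][SiH2-:8])CC1>>CC(C)(C)C1([S:9][SiH3:8])CC1`

Taken from left to right as drawn, each of the two reactions is a shift of a hydrogen from sulfur to silicon in the Lewis adduct of a silylene with a single thiol molecule, the second half of the insertion into the S-H bond, computed in the gas phase.

Swap the 3-chlorophenyl group of the 3-chlorophenyl member for a tert-butyl group and you have the tert-butyl member; that is the one change between the two reactions. The rest of the reacting end reads alike in both. On each left-hand side, S9 carries a formal plus charge and holds H9, while Si8, bonded to it, carries a formal minus charge and holds two hydrogens. On each right-hand side, both formal charges are gone: S9 is a neutral sulfur with two bonds, and Si8 is a neutral silicon with three hydrogens, the former H9 among them. The bond that is new on the right is Si8-H9; the bond that is gone is S9-H9. S9 hangs on one carbon of a three-membered carbon ring, and the changed group is bonded to that same ring carbon. The group therefore stands next to S9, two bonds from it, and three bonds from Si8. In the 3-chlorophenyl member, the chlorine lies further off still, meta on the benzene ring. The group has this place on both sides of each reaction.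

What is compared throughout is the reaction energy at B3LYP-D3(BJ)/def2-SVP in the gas phase; both reaction energies are defined alike: the difference between the reactant and the product, each at its lowest located minimum, with the left-hand side subtracted; lower means further towards the negative; at 1.0 kcal/mol or less apart, two reaction energies are too close to call; the same structures, optimised at B3LYP-D3(BJ)/def2-SVP, are used for both kinds of energy, and the harmonic frequencies come from that level; in the free energies the temperature is 298.15 K and each molecule is an ideal gas at 1 atm.

In electronic energy the reaction energy of the 3-chlorophenyl member is -44.5 kcal/mol and that of the tert-butyl member -42.0 kcal/mol, so that the 3-chlorophenyl member lies 2.5 kcal/mol lower.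

Taken in free energy, the reaction energy is -43.6 kcal/mol in the 3-chlorophenyl member's case and -41.3 kcal/mol in the tert-butyl member's; the two differ by 2.3 kcal/mol, with the 3-chlorophenyl member the lower.

The tert-butyl member's reaction energy less the 3-chlorophenyl member's equals the energy of an exchange on paper, in which the tert-butyl member's reaction runs forwards and the 3-chlorophenyl member's backwards.

The shifts from electronic energy to free energy are +0.9 kcal/mol (the 3-chlorophenyl member) and +0.7 kcal/mol (the tert-butyl member); the difference between the two changes by 0.2 kcal/mol, from +2.5 kcal/mol to +2.3 kcal/mol.

The count for this class covers 123 pairs built from 117 reactions: one reaction energy shifts by 1.2 kcal/mol and a pair's difference by 0.6 kcal/mol (median sizes); in eight pairs out of ten the difference changes by 1.3 kcal/mol at most; a lower member is named in electronic energy in 60 pairs; in free energy that member stays lower in 30, gives way in none, and the call is too close in 30; this pair is one of the pairs counted for the class.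

On a further pair from this class, no correction is applied: the difference in electronic energy is taken over in free energy, and eight times out of ten that misses by 1.3 kcal/mol or less; the lower member stays the lower in 30 of 60 pairs that can be ranked; single reaction energies are shifted at least twice as much, 1.2 kcal/mol against 0.6 kcal/mol in the median; the 1.3 kcal/mol reflects how the differences scatter, not how accurate the harmonic treatment is.

In this pair the difference changes by 0.2 kcal/mol, within the rule's 1.3 kcal/mol; the 3-chlorophenyl member stays the lower member, in electronic energy and in free energy.

How often such an estimate holds was counted on some computed cases of the class; for further cases it may hold less often.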